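When someone quotes "the barrier" of a step, which number do they mean, given that one saddle point can carry several?

Let us start with the bonds, in a concrete step: `CC(=O)N(C)[C:4]1=[CH:5][C:7](=O)[C:1]1(C)C>>CC(=O)N(C)[C:4]([CH:5]=[C:7]=O)=[C:1](C)C`. C7-C1 breaks. C7-C5 rises to a double bond, C4-C1 rises to a double bond, and C5-C4 drops to a single bond. The left side holds a ring of four atoms, and the right side holds an open chain. C1 carries two methyl groups, C7 keeps its oxygen, and C4 keeps the nitrogen of the acetyl-bearing amide group. As drawn, from left to right, this step is an electrocyclic ring opening of a cyclobutenone to a vinylketene.

There is one saddle point between these two structures, and your question splits into several smaller ones. How high does it stand? What number appears when we change the kind of energy? What appears when we keep the geometries and change the level? And what does a surrounding medium do?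

For the energies of this step, what follows is electronic energy at ωB97M-V/def2-TZVP on geometries from B3LYP-D3(BJ)/def2-SVP in the gas phase wherever nothing else is named, with each barrier counted from the reactant at its lowest located minimum. On that footing the step has a barrier of 30.1 kcal/mol in electronic energy above the reactant at its lowest located minimum at ωB97M-V/def2-TZVP//B3LYP-D3(BJ)/def2-SVP in the gas phase.

Now walk along the kinds of energy, one at a time. The walk begins with a barrier of 28.2 kcal/mol in electronic energy with zero-point energy above the reactant at its lowest located minimum at ωB97M-V/def2-TZVP//B3LYP-D3(BJ)/def2-SVP in the gas phase. Next comes a barrier of 28.3 kcal/mol in enthalpy above the reactant at its lowest located minimum at ωB97M-V/def2-TZVP//B3LYP-D3(BJ)/def2-SVP in the gas phase. Free energy then enters the walk as a barrier of 28.1 kcal/mol in free energy (harmonic, 1 atm) above the reactant at its lowest located minimum at ωB97M-V/def2-TZVP//B3LYP-D3(BJ)/def2-SVP in the gas phase. Another treatment of the soft vibrations gives a barrier of 28.1 kcal/mol in free energy (low modes after Grimme, 1 atm) above the reactant at its lowest located minimum at ωB97M-V/def2-TZVP//B3LYP-D3(BJ)/def2-SVP in the gas phase.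

One choice remains. The standard state of a free energy for dissolved species is the fixed reference concentration at which that free energy is quoted. With that convention the step has a barrier of 28.1 kcal/mol in free energy (harmonic, 1 M) above the reactant at its lowest located minimum at ωB97M-V/def2-TZVP//B3LYP-D3(BJ)/def2-SVP in the gas phase. Both choices at once give a barrier of 28.1 kcal/mol in free energy (low modes after Grimme, 1 M) above the reactant at its lowest located minimum at ωB97M-V/def2-TZVP//B3LYP-D3(BJ)/def2-SVP in the gas phase.

Now hold the structures still and change only the method applied to them. In the calculation, the barrier in electronic energy above the reactant at its lowest located minimum in the gas phase, always with the saddle point and the minima on both sides as optimised at B3LYP-D3(BJ)/def2-SVP, comes to 26.6 kcal/mol at B3LYP-D3(BJ)/def2-SVP, 30.7 kcal/mol at M06-2X/6-31G(d), 27.7 kcal/mol at PBE0-D3(BJ)/def2-TZVP, 32.1 kcal/mol at ωB97X-D/def2-SVP and 30.1 kcal/mol at ωB97M-V/def2-TZVP. Each of these can also be read against the level that made the geometries. Starting there, going from B3LYP-D3(BJ)/def2-SVP to PBE0-D3(BJ)/def2-TZVP//B3LYP-D3(BJ)/def2-SVP, in electronic energy in the gas phase, raises the barrier, counted from the reactant at its lowest located minimum, by 1.1 kcal/mol. Likewise, going from B3LYP-D3(BJ)/def2-SVP to M06-2X/6-31G(d)//B3LYP-D3(BJ)/def2-SVP, in electronic energy in the gas phase, raises the barrier, counted from the reactant at its lowest located minimum, by 4.1 kcal/mol. In the same way, going from B3LYP-D3(BJ)/def2-SVP to ωB97X-D/def2-SVP//B3LYP-D3(BJ)/def2-SVP, in electronic energy in the gas phase, raises the barrier, counted from the reactant at its lowest located minimum, by 5.5 kcal/mol.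

The medium is the last thing to vary. Take the continuum models one by one. The barrier, counted from the reactant at its lowest located minimum, rises by 1.9 kcal/mol on the way from the gas phase into a conductor-like polarizable continuum model of toluene, at B3LYP-D3(BJ)/def2-SVP, in electronic energy. Beside that, the barrier, counted from the reactant at its lowest located minimum, rises by 1.9 kcal/mol on the way from the gas phase into the SMD (solvation model based on density) continuum model of toluene, at B3LYP-D3(BJ)/def2-SVP, in electronic energy. Then, the barrier, counted from the reactant at its lowest located minimum, rises by 3.6 kcal/mol on the way from the gas phase into a conductor-like polarizable continuum model of acetonitrile, at B3LYP-D3(BJ)/def2-SVP, in electronic energy. Finally, the barrier, counted from the reactant at its lowest located minimum, rises by 3.8 kcal/mol on the way from the gas phase into the SMD (solvation model based on density) continuum model of acetonitrile, at B3LYP-D3(BJ)/def2-SVP, in electronic energy.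

And where does the path end, once the ring has opened?

The step has a reaction energy in electronic energy between the minima at the two ends of the path at B3LYP-D3(BJ)/def2-SVP in the gas phase that comes to 1.8 kcal/mol.

The step shows a reaction energy in electronic energy between the minima at the two ends of the path at ωB97M-V/def2-TZVP//B3LYP-D3(BJ)/def2-SVP in the gas phase that comes to 3.1 kcal/mol.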